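Groups on the reacting atoms first, in the reaction as drawn: `N#CC[N:3]=[N+:9]=[N-:1].C/[CH:7]=[CH:8]\C#N>>C[C@@H:7]1[N:3](CC#N)[N:9]=[N:1][C@@H:8]1C#N`. N3 is the azide nitrogen that bears the substituent, a methylene carrying a cyano group. N1 is the terminal azide nitrogen and carries no group; N9, in the middle, holds the formal positive charge and N1 the formal negative one. On the alkene, C7 carries a methyl group and C8 a cyano group, and each of the two carbons keeps one hydrogen.

Reading across to the product: N3 is bonded to C7 and N1 to C8. Two bonds form, N3-C7 and N1-C8, so a five-membered ring closes through C7, N3, N9, N1 and C8. C7-C8 drops to a single bond, and N3-N9 drops to a single bond as well. The formal charges of the azide are gone in the drawn product, and C7 and C8 are stereocentres there.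

The step drawn here, read from left to right, is a 1,3-dipolar cycloaddition of an azide to an alkene.

The saddle point and the minima on both sides were optimised at B3LYP-D3(BJ)/def2-SVP, and at the saddle point the reacting atoms form a ring of five atoms. Every other level here is a single point on those geometries. How high is the barrier at the geometry's own level? What do the other levels give for this saddle point, and what for the reaction energy? How far does each barrier lie from the one at the geometry's own level?

Unless something else is named, an energy here is an electronic energy at B3LYP-D3(BJ)/def2-SVP in the gas phase, and a barrier is counted from the separated molecules. The step has to pass a barrier of 13.5 kcal/mol in electronic energy above the separated molecules at B3LYP-D3(BJ)/def2-SVP in the gas phase. One single point on the same structures returns a barrier of 19.7 kcal/mol in electronic energy above the separated molecules at B3LYP/6-31G(d)//B3LYP-D3(BJ)/def2-SVP in the gas phase. Another single point comes to a barrier of 13.3 kcal/mol in electronic energy above the separated molecules at PBE0-D3(BJ)/def2-SVP//B3LYP-D3(BJ)/def2-SVP in the gas phase. The remaining one gives a barrier of 17.2 kcal/mol in electronic energy above the separated molecules at ωB97X-D/def2-SVP//B3LYP-D3(BJ)/def2-SVP in the gas phase.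

Now the product side, with the ring against the two starting molecules. The step carries a reaction energy of -22.8 kcal/mol in electronic energy between the separate, relaxed molecules of the two sides at B3LYP-D3(BJ)/def2-SVP in the gas phase. The same minima return a reaction energy of -17.4 kcal/mol in electronic energy between the separate, relaxed molecules of the two sides at B3LYP/6-31G(d)//B3LYP-D3(BJ)/def2-SVP in the gas phase. The next single point comes to a reaction energy of -30.2 kcal/mol in electronic energy between the separate, relaxed molecules of the two sides at PBE0-D3(BJ)/def2-SVP//B3LYP-D3(BJ)/def2-SVP in the gas phase. The remaining one gives a reaction energy of -29.8 kcal/mol in electronic energy between the separate, relaxed molecules of the two sides at ωB97X-D/def2-SVP//B3LYP-D3(BJ)/def2-SVP in the gas phase.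

Back to the barrier, with each single point set against the geometry's own level, in the same order as before. Taking them in turn, in electronic energy in the gas phase, the change from B3LYP-D3(BJ)/def2-SVP to B3LYP/6-31G(d)//B3LYP-D3(BJ)/def2-SVP raises the barrier, counted from the separated molecules, by 6.2 kcal/mol. Next, in electronic energy in the gas phase, the change from B3LYP-D3(BJ)/def2-SVP to PBE0-D3(BJ)/def2-SVP//B3LYP-D3(BJ)/def2-SVP moves the barrier, counted from the separated molecules, by 0.2 kcal/mol, which counts as about the same. Finally, in electronic energy in the gas phase, the change from B3LYP-D3(BJ)/def2-SVP to ωB97X-D/def2-SVP//B3LYP-D3(BJ)/def2-SVP raises the barrier, counted from the separated molecules, by 3.6 kcal/mol.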